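Student: Take `C/[C:3]([CH3:9])=[CH:6]/[CH:1]=[N:2]/c1ccc(Cl)cc1>>C[C:3](=[CH2:9])/[CH:6]=[CH:1]\[NH:2]c1ccc(Cl)cc1`: which bonds have to be made and broken here, and what do I make of its reaction energy?

Tutor: One bond has to be made, H9-N2, and one has to be broken, H9-C9. As drawn, from left to right, this step is a [1,5] sigmatropic shift of hydrogen from a methyl group, cis to the imine carbon and facing the lone pair of nitrogen, to the nitrogen of a 1-azadiene, giving a dienamine. The left-hand molecule is an azadiene: the chain C3, C6, C1, N2 has a carbon-carbon double bond at C3-C6 and an imine double bond at C1-N2. At one end of that chain C3 bears two methyl groups, and C9 is the carbon of the methyl group that holds H9. At the other end N2 bears a para-chlorophenyl ring and has no hydrogen. The right-hand molecule is the dienamine, with the same chain of atoms and a different arrangement of bonds. C9-C3 rises to a double bond, and C9, a methyl carbon on the left, is a methylene end on the right. C3-C6 drops to a single bond. C6-C1 rises to a double bond, drawn with C3 and N2 cis across it. C1-N2 drops to a single bond. N2 ends as an amine nitrogen bearing the former H9.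

Each reaction energy is the difference between the reactant and the product, each at its lowest located minimum: what the product side has, less what the reactant side has; the class is one in which one molecule becomes another; the geometries, the harmonic frequencies and the energies all come from one level, B3LYP-D3(BJ)/def2-SVP in the gas phase. In electronic energy the reaction energy is 1.9 kcal/mol, with zero-point energy 2.8 kcal/mol: this step's correction comes to +0.9 kcal/mol. The correction is a change in zero-point energy, the energy that every vibration keeps even at absolute zero: no molecule is gained or lost here, so the correction reflects stiffer or softer vibrations, not more or fewer of them. Over 14,077 computed steps of every class in which one molecule becomes another (up to 26 non-hydrogen atoms), around a median of 0.0 kcal/mol, four in five of the corrections lie from -0.9 kcal/mol to +1.8 kcal/mol; so a step of no known class is estimated by its electronic reaction energy unchanged, with 1.8 kcal/mol as the margin. In this one class 71 steps are counted: median correction +0.9 kcal/mol, four fifths of them between +0.8 kcal/mol and +1.2 kcal/mol; this step's own correction lies inside that range. To estimate the reaction energy with zero-point energy of a further step of this class, add 0.9 kcal/mol to its electronic reaction energy and allow 0.3 kcal/mol, as far as that range reaches from the median; the two margins come from how far the corrections scatter; the error of the level itself is in neither. Worked on this step, the rule by the count of molecules keeps 1.9 kcal/mol; computed: 2.8 kcal/mol; 0.9 kcal/mol apart, inside the count's margin of 1.8 kcal/mol. With the class's median, 1.9 kcal/mol plus 0.9 kcal/mol, the estimate for this step, 2.8 kcal/mol, meets the computed value to the tenth; of the two the class's rule lands nearer.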